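Question: which bonds change when carbonic acid meets this enamine, and where does the barrier of the step stand among the steps of its class? In `O[C:3](O)=[O:7].C/[CH:2]=[CH:5]\N>>C[C@H:2]1[O:7][C:3](O)(O)[C@H:5]1N`, the amino group sits on C5 and the methyl group on C2, cis across their double bond, and two hydroxyl groups sit on C3, next to O7. The bonds that change in this step: a carbon-carbon bond forms, a carbon-oxygen bond forms, a carbon-carbon double bond becomes a single bond and a carbon-oxygen double bond becomes a single bond; the members of its class, steps that start from two molecules, drawn from a public data set and recomputed here, share this pattern. Of a structure only the changing bonds, and which of them have an atom in common, decide on membership; 10 non-hydrogen atoms is the largest member's size. One molecule, `[O:7]=[C:3](O)O`, is carbonic acid, with C3 as its carbonyl carbon and O7 as its carbonyl oxygen. The other, `C/[CH:2]=[CH:5]\N`, is an enamine, a propene with its nitrogen on the alkene carbon C5; C2 and C5 each carry one hydrogen. The new bond C5-C3 joins the amine-bearing alkene carbon to the carbon of the acid. The new bond C2-O7 joins the methyl-bearing alkene carbon to the carbonyl oxygen. C5-C2 drops to a single bond, and C3-O7 drops to a single bond. At the saddle point the reacting atoms form a ring of four atoms. In the product, `C[C@H:2]1[O:7][C:3](O)(O)[C@H:5]1N`, the two new bonds close an oxetane, with O7 as the ring oxygen; C3 now bears two hydroxyl groups, C5 an amino group and C2 a methyl group. Barriers from the separated molecules, in electronic energy, in the gas phase, on geometries optimised at B3LYP-D3(BJ)/def2-SVP. At M06-2X/def2-TZVP this step's barrier is 65.8 kcal/mol, at ωB97M-V/def2-TZVP 64.0 kcal/mol: a move by -1.8 kcal/mol. Among the 193 steps of its class computed alike the median move is -1.5 kcal/mol; between -2.3 kcal/mol and -0.9 kcal/mol lie eight of ten: this step lies inside that span. What carries over to a next step computed alike is the barrier at M06-2X/def2-TZVP plus the class's median, with an allowance of 0.8 kcal/mol, as an estimate of the barrier at ωB97M-V/def2-TZVP: of the steps counted, eight of ten or more bear that out. If nothing is added, this step's barrier at M06-2X/def2-TZVP is 1.8 kcal/mol off the one at ωB97M-V/def2-TZVP; once the median is added the distance is 0.3 kcal/mol (the sum: 64.3 kcal/mol): within the allowance. This step belongs to the 193 steps counted.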